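Which bonds have to be made and broken in `C[C:3](=[CH2:1])[O:2][CH2:6]/[CH:5]=[CH:7]/F>>C[C:3]([CH2:1][C@@H:7](F)[CH:5]=[CH2:6])=[O:2]`? C1-C7 forms and O2-C6 breaks. One carbon-carbon bond is made, one carbon-oxygen bond is broken, and no atom enters or leaves the molecule.

Where do these atoms stand in the reactant? C3 carries a methyl group, a double bond to C1 and a single bond to O2, and C1 is a methylene end. O2 links C3 to C6, a methylene carbon. C6 is bonded to C5, and C5 carries a double bond to C7, which bears the fluorine and one hydrogen. Read along the skeleton, C1, C3, O2, C6, C5 and C7 make an open chain of six atoms, and the new bond joins its two ends.

What becomes of the two double bonds? C1-C3 drops to a single bond and C5-C7 drops to a single bond. C3-O2 rises to a double bond and C6-C5 rises to a double bond. Each of these four links keeps its two atoms. The reactant has two double bonds and the product has two double bonds, at other positions.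

What does the product look like? In `[CH2:6]=[CH:5][C@H:7](F)[CH2:1][C:3](C)=[O:2]`, C3 is a ketone carbon, bonded to O2, the methyl group and C1. C1 is a methylene bridge between C3 and C7. C7 carries the fluorine, one hydrogen, C1 and C5. These four groups differ, so C7 is a stereocentre. C5 and C6 form a vinyl group at the end of the chain, and O2 is bonded to C3 alone.

What shape do the reacting atoms take on the way? At the transition state they form a ring of six atoms, and this ring is a boat. All six bond changes belong to this one step.

How high is this saddle point?

No structure was relaxed in a solvent: each number there rests on single points at the gas-phase geometries and is set against the gas phase; energies are electronic, at B3LYP-D3(BJ)/def2-SVP, the barrier counted from the minimum at the reactant end of the path; 0.5 kcal/mol or less counts as about the same.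

For this rearrangement the calculation gives a barrier of 29.0 kcal/mol in the gas phase.

With the conductor-like model, acetonitrile lowers the barrier by 1.2 kcal/mol; toluene lowers it by 0.6 kcal/mol.

With SMD, acetonitrile lowers the barrier by 1.0 kcal/mol; toluene lowers it by 0.8 kcal/mol.

Which of the two continuum models is used, the conductor-like one or SMD, moves the barrier by no more than 0.5 kcal/mol for either solvent.

Charges are IAO charges.

The labelled atoms are C1, O2, C3, C5, C6 and C7 as drawn: C1-C7 forms, O2-C6 breaks, C3-O2 and C6-C5 rise to double bonds, and C1-C3 and C5-C7 drop to single bonds.

The labelled atoms bear 0.29 e more charge, whatever its sign, at the transition state than at the reactant end of the path.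

In every 100 steps computed alike whose labelled atoms bear over 0.10 e more charge, signs aside, at the transition state, acetonitrile in the conductor-like model lowers the barrier in 71, raises it in 9 and leaves it about the same in 20: this step belongs to the 71 with the lower barrier; in SMD acetonitrile lowers this step's barrier.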